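What do the structures of this step tell me, what does its barrier come to in the two calculations, and what can I carry to a next step of its kind?

Look at the drawing first: `CC(N)[C:4]1(N)[CH2:9][O:2][CH2:7]1>>CC(N)[C:4](N)=[CH2:7].[O:2]=[CH2:9]`. C4 carries an amino group and a side-chain carbon, which bears a methyl group and a second amino group. C7 and C9 are methylene carbons, and O2 bears nothing beyond its two ring bonds. The class of this step gathers steps that start from one molecule, drawn from two public data sets and recomputed alike, in each of which, as here, a carbon-carbon bond breaks, a carbon-oxygen bond breaks, a carbon-carbon single bond becomes a double bond and a carbon-oxygen single bond becomes a double bond. Membership goes by the changing bonds and by which of them share an atom, not by what else the molecule bears; the largest member has 9 non-hydrogen atoms.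

The reactant is one neutral molecule with a ring of four atoms, three carbons and one oxygen, running C4, C9, O2, C7 and back to C4. Two bonds of that ring break, and they lie opposite each other: C4-C9 and C7-O2. Of the other two ring bonds, C4-C7 rises to a double bond and C9-O2 rises to a double bond. Two molecules stand in place of the ring. In `[CH2:7]=[C:4](N)C(C)N` the amino group and the side chain on C4 stand on a doubly bonded carbon, and C7 is a methylene end. The other molecule is formaldehyde, `[CH2:9]=[O:2]`, with C9 as its carbon and O2 as its carbonyl oxygen.

Geometries from B3LYP-D3(BJ)/def2-SVP; on them electronic energies in the gas phase, barriers from the minimum at the reactant end of the path. This step's barrier reads 67.9 kcal/mol at B3LYP/def2-SVP and 67.8 kcal/mol at B3LYP-D3(BJ)/def2-SVP, a move by -0.1 kcal/mol. For that change the class's median is -0.5 kcal/mol over 99 steps computed alike; eight of ten lie between -0.8 kcal/mol and -0.2 kcal/mol; this step lies over the upper end of that span. What carries over to a next step computed alike is the barrier at B3LYP/def2-SVP plus the class's median, with an allowance of 0.3 kcal/mol, as an estimate of the barrier at B3LYP-D3(BJ)/def2-SVP: eight of ten or more of the counted steps lay inside. Two distances for this step: 0.1 kcal/mol between its barriers at B3LYP/def2-SVP and at B3LYP-D3(BJ)/def2-SVP as they stand, 0.4 kcal/mol once the median is added (67.4 kcal/mol): the latter is outside the allowance; on this step the median added makes the miss larger, not smaller. This step belongs to the 99 steps counted.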